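Read the structures as drawn: `CO[Si:6]OC.Fc1cc(F)cc([SiH3:8])c1>>CO[SiH:6](OC)[SiH2:8]c1cc(F)cc(F)c1`. Si6 carries two methoxy groups and no hydrogen. Si8 carries three hydrogens, H8 among them, and a phenyl ring with two fluorine atoms, each meta to the silicon. Si6-Si8 forms, Si6-H8 forms, and Si8-H8 breaks.

As drawn, from left to right, this step is an insertion of a silylene into the Si-H bond of a hydrosilane.

How high is the barrier of this saddle point, and does that question have one answer or several? What happens to the number when the kind of energy, the level of theory or the medium changes? The setting, unless another is named: electronic energy, ωB97M-V/def2-TZVP//B3LYP-D3(BJ)/def2-SVP, the gas phase, with a barrier measured from the separated molecules. The calculation arrives at a 22.3 kcal/mol barrier at ωB97M-V/def2-TZVP//B3LYP-D3(BJ)/def2-SVP in the gas phase, in electronic energy, above the separated molecules.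

Which number comes with the vibrations of the molecules? Zero-point energy is the vibrational energy that a molecule retains even in its lowest vibrational state. With this term the step has a 22.4 kcal/mol barrier at ωB97M-V/def2-TZVP//B3LYP-D3(BJ)/def2-SVP in the gas phase, in electronic energy with zero-point energy, above the separated molecules. Enthalpy comes next, with a 22.0 kcal/mol barrier at ωB97M-V/def2-TZVP//B3LYP-D3(BJ)/def2-SVP in the gas phase, in enthalpy, above the separated molecules.

Does free energy give yet another value? Free energy brings a 34.7 kcal/mol barrier at ωB97M-V/def2-TZVP//B3LYP-D3(BJ)/def2-SVP in the gas phase, in free energy (harmonic, 1 atm), above the separated molecules. The treatment of low modes brings a 36.1 kcal/mol barrier at ωB97M-V/def2-TZVP//B3LYP-D3(BJ)/def2-SVP in the gas phase, in free energy (low modes after Grimme, 1 atm), above the separated molecules. And what does the standard state change? The two counterparts are a 32.8 kcal/mol barrier at ωB97M-V/def2-TZVP//B3LYP-D3(BJ)/def2-SVP in the gas phase, in free energy (harmonic, 1 M), above the separated molecules and a 34.2 kcal/mol barrier at ωB97M-V/def2-TZVP//B3LYP-D3(BJ)/def2-SVP in the gas phase, in free energy (low modes after Grimme, 1 M), above the separated molecules.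

What remains when the geometries stay and the functional changes? On the geometries optimised at B3LYP-D3(BJ)/def2-SVP, the saddle point's and those of the minima on both sides, the barrier in electronic energy above the separated molecules in the gas phase comes to 22.7 kcal/mol at B3LYP-D3(BJ)/def2-SVP, 24.2 kcal/mol at M06-2X/6-311+G(d,p), 23.4 kcal/mol at M06-2X/6-31G(d), 15.3 kcal/mol at PBE0-D3(BJ)/def2-TZVP and 22.3 kcal/mol at ωB97M-V/def2-TZVP. Each of these can be set against the level that produced the geometries. Going from B3LYP-D3(BJ)/def2-SVP to M06-2X/6-311+G(d,p)//B3LYP-D3(BJ)/def2-SVP, in electronic energy in the gas phase, raises the barrier, counted from the separated molecules, by 1.5 kcal/mol. Then, going from B3LYP-D3(BJ)/def2-SVP to M06-2X/6-31G(d)//B3LYP-D3(BJ)/def2-SVP, in electronic energy in the gas phase, moves the barrier, counted from the separated molecules, by 0.7 kcal/mol: the two values count as about the same. Then, going from B3LYP-D3(BJ)/def2-SVP to PBE0-D3(BJ)/def2-TZVP//B3LYP-D3(BJ)/def2-SVP, in electronic energy in the gas phase, lowers the barrier, counted from the separated molecules, by 7.4 kcal/mol.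

How does the barrier respond to a surrounding continuum? Two solvents, each in two continuum models, make four cases. For the first solvent, going from the gas phase to a conductor-like polarizable continuum model of acetonitrile at B3LYP-D3(BJ)/def2-SVP, in electronic energy, moves the barrier, counted from the separated molecules, by 0.6 kcal/mol: the two values count as about the same, and going from the gas phase to the SMD (solvation model based on density) continuum model of acetonitrile at B3LYP-D3(BJ)/def2-SVP, in electronic energy, moves the barrier, counted from the separated molecules, by 0.7 kcal/mol: the two values count as about the same. For the second, going from the gas phase to a conductor-like polarizable continuum model of toluene at B3LYP-D3(BJ)/def2-SVP, in electronic energy, moves the barrier, counted from the separated molecules, by 0.3 kcal/mol: the two values count as about the same, and going from the gas phase to the SMD (solvation model based on density) continuum model of toluene at B3LYP-D3(BJ)/def2-SVP, in electronic energy, moves the barrier, counted from the separated molecules, by 0.6 kcal/mol: the two values count as about the same.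

Where does the step lead, with the former H8 now on Si6 and Si8 bonded to Si6? The path has a reaction energy of -15.6 kcal/mol at B3LYP-D3(BJ)/def2-SVP in the gas phase, in electronic energy, between the minima at the two ends of the path. It also has a reaction energy of -18.3 kcal/mol at ωB97M-V/def2-TZVP//B3LYP-D3(BJ)/def2-SVP in the gas phase, in electronic energy, between the minima at the two ends of the path.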